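Notes for later, on one step. The forecaster could see the structures, the bonds that change, the level, the medium and what was being asked; it could see no number from the calculation.

The step as drawn: `N#C[C:7]1=[CH:9][CH:1]=[CH:6]CC1.CN(C)C(=O)[C:4]#[CH:8]>>CN(C)C(=O)[C:4]1=[CH:8][C@@H:6]2CC[C@@:7]1(C#N)[CH:9]=[CH:1]2`.

As drawn, from left to right, this step is a Diels-Alder reaction with an alkyne as the dienophile.

Turning an acyl group about its bond to the alkyne carbon can give more than one saddle point, and only one of them is given here, so its barrier is not shown to be the lowest; a check of eight reactions of amide, aldehyde, trifluoromethyl ketone and diester alkynes (b3lyp-d3bj with def2-svp, up to five starts each) found two to four, the two lowest about the same in height on six, close on two.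

Names to keep straight: partner A is `N#C[C:7]1=[CH:9][CH:1]=[CH:6]CC1`, which bears C1, C6, C7 and C9, and partner B is `[CH:8]#[C:4]C(=O)N(C)C`, which bears C4 and C8.

Reading the drawing, partner A has a ring of six carbons. Its double bonds are C7-C9 and C1-C6, joined through C9-C1. C7 carries the cyano group, and C6 carries hydrogen. In partner B, C4 carries the dimethylamide carbonyl and C8 carries only hydrogen. On the right, C7-C4 and C6-C8 form. C9-C1 rises to a double bond. C7-C9 drops to a single bond, and C1-C6 drops to a single bond. C4-C8 is drawn triple on the left and double on the right.

The forecaster started on the height of the climb. It reasoned that the cyano group on C7 and the amide group on C4 would both withdraw electrons. It expected neither partner to be a strong donor. The forecaster judged that the orbital match would be poorer than for a donor diene with an acceptor dienophile. It reasoned that bringing two molecules together would carry the usual entropy cost. It also thought alkyne dienophiles sluggish next to alkenes. The forecaster concluded that these three points would fix its figure for the barrier from the separated molecules.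

Then the two new bonds, which the forecaster expected to differ considerably. It reasoned that C6-C8 would join an unsubstituted diene end to the alkyne carbon bearing only hydrogen. It thought the largest orbital coefficients should sit on those two carbons. The forecaster expected C7-C4 to lag because C7 becomes quaternary and bears the cyano group. It assigned each bond its own length on that reasoning. The forecaster inferred from the degree of bond formation and from the barrier that the transition state would be central.

Now the calculation. The optimised saddle point has a single imaginary frequency of 474i cm-1, and along the path the bonds change in one stage.

Begin with the bond at the carbon bearing the cyano group. The path ends with a C7-C4 distance of 1.54 Å at the product end of the path, and the optimised structure has a C7-C4 distance of 2.56 Å at the transition state. The forecast of 2.45 Å for C7-C4 was 0.11 Å too short, which counts as a hit.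

The bond at the unsubstituted end comes next, with a C6-C8 distance of 1.51 Å at the product end of the path and a C6-C8 distance of 2.04 Å at the transition state. The forecast of 2.15 Å for C6-C8 was 0.11 Å too long, which counts as a hit.

How far have the bonds come? Charges are IAO charges and bond orders are Wiberg bond orders in the IAO basis, at B3LYP-D3(BJ)/def2-SVP. Among the forming bonds we have C7-C4 with a bond order of 0.19 at the transition state and C6-C8 with a bond order of 0.42. In terms of progress, C7-C4 has made 20% of its change in bond order, and C6-C8 has made 42% of its change in bond order. On average the two forming bonds stand at 31% of their change in bond order. The blind forecast that the transition state would be central does not hold: the saddle point is early.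

Energies now. The setting, unless another is named: free energy (low modes after Grimme, 1 M), ωB97M-V/def2-TZVP//B3LYP-D3(BJ)/def2-SVP, the gas phase, with a barrier measured from the separated molecules. Across the whole step the calculation has a reaction energy that comes to -32.1 kcal/mol between the separate, relaxed molecules of the two sides, in free energy (low modes after Grimme, 1 M) at ωB97M-V/def2-TZVP//B3LYP-D3(BJ)/def2-SVP in the gas phase. Splitting the climb by partner, the 18.6 kcal/mol of electronic energy to distort partner A, the 11.3 kcal/mol of electronic energy to distort partner B and the electronic interaction energy of -20.1 kcal/mol between them add up to the barrier of 9.8 kcal/mol in electronic energy above the separated molecules at B3LYP-D3(BJ)/def2-SVP in the gas phase. Last, the free-energy barrier across the methods: keeping the structures of the saddle point and of the minima on both sides as B3LYP-D3(BJ)/def2-SVP gave them, the barrier in free energy (low modes after Grimme, 1 M) above the separated molecules in the gas phase is 23.4 kcal/mol at B3LYP-D3(BJ)/def2-SVP, 22.7 kcal/mol at B3LYP-D3(BJ)/6-31G(d), 30.7 kcal/mol at M06-2X/def2-TZVP, 28.7 kcal/mol at ωB97X-D/def2-SVP and 31.0 kcal/mol at ωB97M-V/def2-TZVP. The blind forecast of 30.0 kcal/mol for the barrier in free energy (low modes after Grimme, 1 M) above the separated molecules at ωB97M-V/def2-TZVP//B3LYP-D3(BJ)/def2-SVP in the gas phase was 1.0 kcal/mol too low, which counts as a hit.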